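`c1(-c2ccc3nc(Nc4[c:7]([cH:1]c(cc4C)CC)[NH:4][C:5]([CH:6]=C)=[O:3])ncc3c2)c(Cl)c(cc(c1Cl)OC)OC`

The part that moves is the bond C5-N4, and your question about turning this amide starts there. Here is the molecule: `c1(-c2ccc3nc(Nc4[c:7]([cH:1]c(cc4C)CC)[NH:4][C:5]([CH:6]=C)=[O:3])ncc3c2)c(Cl)c(cc(c1Cl)OC)OC`

C5 carries O3 and a vinyl group through C6, while N4 carries H4 and C7, a carbon of a benzene ring. That ring also bears a methyl group, an ethyl group and a bridging amine leading to a fused heterocycle. The step is a turn around the bond from carbon to nitrogen of an N-aryl amide. The bonds stay the same at both ends, and only the arrangement about C5-N4 changes. The energies and coordinates come from a neural network potential named OrbMol v2. The forecaster saw the drawing, the type of step and a note on the start, and no number.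

The forecaster took the start for the usual amide form and reasoned that the end, which pushes the aryl ring toward the vinyl group on C5, had to be less stable. It judged the ring already twisted out of the amide plane by its ortho neighbours, which softened that penalty. It then weighed the bridging amine hydrogen, which reaches O3 in the start and loses that hydrogen bond on rotation, though it thought H4 might win part of this back by touching a ring nitrogen of the fused heterocycle. For the barrier, it reasoned that the turn breaks the donation of the nitrogen lone pair into the carbonyl. It thought the aryl group on N4 and the vinyl group on C5 both weakened that donation and brought the barrier below that of an ordinary secondary amide, while the lost hydrogen bond pushed it back up a little. At the saddle, it pictured C5-N4 giving up its partial double bond and stretching toward a single bond to a pyramidalising nitrogen.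

Take the geometry first, following the atoms around the axis. C7 and H4 trade places: C7 is on the side of O3 before the turn, H4 after the turn. At the saddle point the torsion O3-C5-N4-H4 comes to 68°; it is about 180° before the turn and about 15° after the turn, and the dihedral angle O3-C5-N4-C7 runs from about 0° through -63° at the saddle to about 175°. At the transition state C7 and H4 straddle the carbonyl plane and lean toward O3. Now check the forecaster's picture of the axis. Before the turn C5-N4 is 1.37 Å, at the transition state 1.44 Å, after the turn 1.38 Å, and the guess for the axis at the transition state, 1.43 Å, proved 0.01 Å too short. Look next at the nitrogen itself. The angle sum at N4 goes from 360° before the turn to about 340° in the transition structure and to 356° after the turn. Then follow the aryl ring. N4-C7 turns as well on the way: the departure from flat about N4-C7 runs from about 0° through about 35° at the saddle to about 65°. The forecaster's guess that the ring was already twisted out of the amide plane did not hold for this starting conformer. Glance at the vinyl side as well. C5-C6 passes from 1.50 Å through 1.49 Å in the transition state to 1.49 Å.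

OrbMol v2 approximates ωB97M-V/def2-TZVPD. Now take the energies. The zero is the starting form, in gas-phase electronic energy. The turn crosses a 16.8 kcal/mol barrier. The path was traced from a single initial conformer. On the barrier the forecaster said 16.5 kcal/mol, which is 0.3 kcal/mol too low. The end lies 1.8 kcal/mol above the start, and the turned form sits behind a return barrier of 15.0 kcal/mol. The forecast of 4.0 kcal/mol for the end minus the start lay 2.2 kcal/mol too high. One last note concerns the route. Only one of the two paths over the top was followed.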